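The forecaster's first thought on seeing `C[C:1](C)=[NH:3].C/[CH:8]=[C:4](/C)N>>C[C:1]1(C)[NH:3][C:4](C)(N)[CH:8]1C`: this would be an imine and an enamine joining across their two double bonds to close a four-membered ring holding one nitrogen. The forecaster reasoned that such a closure would have no low-lying symmetry-allowed path, so the saddle should be lopsided and polar. It argued that the amino group on C4 would push electron density onto C8, and that N3 would pull density away from C1. C8 would then be the nucleophilic end and C1 the electrophilic end. C8 should reach toward C1 first, and N3 should swing in onto C4 only afterwards. At the saddle, C8-C1 should be clearly the shorter distance, close to a typical forming carbon-carbon bond. C4-N3 should still be long, like a bond that had hardly started.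

For the energy, the forecaster reasoned that closing so small a ring from two neutral partners would cost a good deal of geometric distortion, and that no charge would be there to drive it. Three methyl groups on the new quaternary centres at C1 and C4 should add to that cost. The forecaster judged that two bonds at different stages and a product not strongly downhill would put the saddle in the middle of the path.

Now the calculation. To keep the names straight, partner A is `C/[CH:8]=[C:4](/C)N`, which bears C4 and C8, and partner B is `C[C:1](C)=[NH:3]`, which bears C1 and N3. The saddle it locates carries a single imaginary frequency of 1123i cm-1, and along the path the bonds change in one stage.

Start with the carbon-carbon contact. The optimised structure has C8-C1 measuring 1.94 Å at the transition state. The forecast of 2.05 Å for C8-C1 is 0.11 Å longer than the calculated value and counts as a hit. Then the carbon-nitrogen contact, where the same structure has C4-N3 measuring 2.31 Å. The forecast of 2.45 Å for C4-N3 is 0.14 Å longer than the calculated value and counts as a hit. For scale, the closed ring has C8-C1 measuring 1.57 Å at the product end of the path and C4-N3 measuring 1.49 Å.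

Lengths alone leave the position on the path open, so bond orders come in here. By bond order is meant the Wiberg bond order in the IAO basis, at B3LYP-D3(BJ)/def2-SVP. The forming bonds show C8-C1 with a bond order of 0.50 at the transition state and C4-N3 with a bond order of 0.16. Of the drawn double bonds, the transition state shows C4-C8 with a bond order of 1.10 and C1-N3 with a bond order of 1.26. Next, the progress of each forming bond: C8-C1 has covered 53% of the way to its product bond order, and C4-N3 has covered 16% of the way to its product bond order. On average the two forming bonds stand at 35% of their change in bond order. The blind forecast that the transition state would be central does not hold: the transition state is early. Note for later: at the transition state, C4-N3 is less advanced than C8-C1. The imaginary mode gives the same two bonds in its own terms: C8-C1 makes up 68% of the stretching of the two forming bonds in the imaginary mode, and C4-N3 makes up 32% of the stretching of the two forming bonds in the imaginary mode.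

On to the energetics. Unless something else is named, an energy here is an electronic energy at ωB97M-V/def2-TZVP on geometries from B3LYP-D3(BJ)/def2-SVP in the gas phase, and a barrier is counted from the complex of the two partners. Orbitals come first, partner by partner. Partner A has the HOMO of partner A at -5.2 eV at B3LYP-D3(BJ)/def2-SVP and the LUMO of partner A at 1.2 eV at B3LYP-D3(BJ)/def2-SVP. Partner B has the HOMO of partner B at -6.9 eV at B3LYP-D3(BJ)/def2-SVP and the LUMO of partner B at 0.2 eV at B3LYP-D3(BJ)/def2-SVP. Pairing them across, the gap from the HOMO of partner B to the LUMO of partner A at B3LYP-D3(BJ)/def2-SVP, 8.1 eV, is larger than the gap from the HOMO of partner A to the LUMO of partner B at B3LYP-D3(BJ)/def2-SVP, 5.4 eV.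

Then the cost of reaching the saddle shape. Taking each partner in turn, the electronic distortion energy of partner A at B3LYP-D3(BJ)/def2-SVP in the gas phase, 17.3 kcal/mol, is smaller than that of partner B, 22.4 kcal/mol. The 17.3 kcal/mol of electronic energy to distort partner A, the 22.4 kcal/mol of electronic energy to distort partner B and the electronic interaction energy of 8.9 kcal/mol between them add up to the barrier of 48.6 kcal/mol in electronic energy above the separated molecules at B3LYP-D3(BJ)/def2-SVP in the gas phase. The two ends of the path are separated by a -6.1 kcal/mol reaction energy in electronic energy between the minima at the two ends of the path at ωB97M-V/def2-TZVP//B3LYP-D3(BJ)/def2-SVP in the gas phase. The climb itself comes out as a barrier of 57.2 kcal/mol in electronic energy above the complex of the two partners at ωB97M-V/def2-TZVP//B3LYP-D3(BJ)/def2-SVP in the gas phase. The blind forecast of 38.0 kcal/mol for the barrier in electronic energy above the complex of the two partners at ωB97M-V/def2-TZVP//B3LYP-D3(BJ)/def2-SVP in the gas phase lies 19.2 kcal/mol under the calculated value.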